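When the alkyne of this substrate meets the cyclohexyl azide, which new carbon-nitrogen bond is the shorter at the saddle point? The step as drawn is `O1[C@H](CO)[C@@H](O)[C@@]([C:3]#[CH:6])(O)[C@@H]1n1c2c(c([nH]c(n2)N)=O)nc1.C1CCCCC1[N:5]=[N+:7]=[N-:8]>>[n:5]1([c:3]([cH:6][n:8][n:7]1)[C@@]1([C@@H](O[C@H](CO)[C@H]1O)n1c2c(nc1)c(=O)[nH]c(n2)N)O)C1CCCCC1`. As drawn, the step is a cycloaddition of an azide to a terminal alkyne that gives the 1,5-triazole.

In the substrate, C3 is the inner alkyne carbon; it is bonded to a carbon of the sugar ring that also bears a hydroxyl group. C6 is the terminal alkyne carbon and carries a hydrogen. In the azide, N5 bears the cyclohexyl ring, N7 is the central nitrogen and N8 the terminal one. In the product, C6-N8 forms and C3-N5 forms, closing a triazole ring in which the sugar carbon stands on C3 and the cyclohexyl ring on N5. C6-C3 is drawn as a triple bond in the substrate, and N5-N7 and N7-N8 are drawn as double bonds in the azide. At the saddle point, does the substituted carbon C3 or the unsubstituted carbon C6 make the closer contact with its nitrogen? Behind structures and energies stands a neural network potential named OrbMol v2. The potential imitates ωB97M-V with def2-TZVPD. A small network taught on related steps at the potential's target DFT level corrected both geometries and energies.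

C6-N8 at the saddle point, 2.10 Å, is shorter than C3-N5, 2.15 Å. The new ring shows C6-N8 of length 1.35 Å at the product end and a C3-N5 distance of 1.36 Å at the path's end.

What do the bond orders add to this picture? GFN2-xTB yielded the Wiberg bond orders and the charges. The forming bonds have a bond order of 0.30 for C6-N8 in the transition state and a bond order of 0.25 for C3-N5. The multiple bonds of the two partners show a bond order of 2.57 for C6-C3, a bond order of 1.51 for N5-N7 and a bond order of 2.04 for N7-N8.

In which direction has charge moved between the partners? The cyclohexyl azide has given up electron density at the transition state, and the substrate has taken up electron density at the transition state.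

What remains is the energy: how high is the barrier, and what is the reaction energy? Gas-phase electronic energy is meant, counted from the partners' complex. The calculation returns a 26.8 kcal/mol barrier. For the step as a whole it gives a -64.6 kcal/mol reaction energy, between the two end minima. Only one starting conformer and arrangement of the partners was followed.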